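`C[CH2:2][C@@H:7](O)[C:1](C)(C)[CH:6]=O`

How high is the barrier of this step, and how far does the number differ from one level of theory to another?

Start with the ring of four atoms at the saddle point, C1, C6, C2 and C7, the reacting atoms of `C[CH2:2][C@@H:7](O)[C:1](C)(C)[CH:6]=O>>C[C:1](C)=[CH:7]O.C[CH2:2][CH:6]=O`. Now read the left side atom by atom. C7 carries the hydroxyl group and is joined to C2, the methylene end of an ethyl group. C7 is also joined to C1, which bears two methyl groups and C6, the carbon of the carbonyl group. C2 and C6 share no bond on the left side. On the right side they do: C2-C6 forms. C1-C6 breaks, and C7-C2 breaks. C1-C7 rises to a double bond. That makes one new bond and two lost ones in the same step: the ethyl group ends on C6, and one molecule becomes two.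

The saddle point and the minima on both sides were optimised at B3LYP-D3(BJ)/def2-SVP. Every other level here is a single point on those geometries. A barrier is always a barrier at some level, and that leaves several questions open. How high is the saddle point at the geometry's own level? What do the other levels give for it? What do they give for the reaction energy? And how large is each shift?

Barriers are counted from the minimum at the reactant end of the path; unless something else is named they are given in electronic energy, in the gas phase, at B3LYP-D3(BJ)/def2-SVP.

For these four changing bonds, the calculation gives a barrier in electronic energy above the minimum at the reactant end of the path at B3LYP-D3(BJ)/def2-SVP in the gas phase that comes to 75.7 kcal/mol. Take the other levels one at a time. Leaving out the dispersion term, we reach a barrier in electronic energy above the minimum at the reactant end of the path at B3LYP/def2-SVP//B3LYP-D3(BJ)/def2-SVP in the gas phase that comes to 75.5 kcal/mol. Next comes a barrier in electronic energy above the minimum at the reactant end of the path at M06-2X/def2-TZVP//B3LYP-D3(BJ)/def2-SVP in the gas phase that comes to 79.1 kcal/mol. The remaining level has a barrier in electronic energy above the minimum at the reactant end of the path at ωB97M-V/def2-TZVP//B3LYP-D3(BJ)/def2-SVP in the gas phase that comes to 79.9 kcal/mol.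

Now look at the other side of the reaction, `CC(C)=CO` and `CCC=O`. In the same order of levels, the step carries a 12.2 kcal/mol reaction energy in electronic energy between the minima at the two ends of the path at B3LYP-D3(BJ)/def2-SVP in the gas phase. The second entry is a 9.4 kcal/mol reaction energy in electronic energy between the minima at the two ends of the path at B3LYP/def2-SVP//B3LYP-D3(BJ)/def2-SVP in the gas phase. The third is a 14.1 kcal/mol reaction energy in electronic energy between the minima at the two ends of the path at M06-2X/def2-TZVP//B3LYP-D3(BJ)/def2-SVP in the gas phase. The fourth is a 14.6 kcal/mol reaction energy in electronic energy between the minima at the two ends of the path at ωB97M-V/def2-TZVP//B3LYP-D3(BJ)/def2-SVP in the gas phase.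

That leaves the shifts, each one counted against the geometry's own level. The dispersion term comes in its own right: at B3LYP-D3(BJ)/def2-SVP, in electronic energy, the D3(BJ) dispersion term moves the barrier, counted from the minimum at the reactant end of the path, by 0.2 kcal/mol, which counts as about the same. Then the third level: in electronic energy in the gas phase, the change from B3LYP-D3(BJ)/def2-SVP to M06-2X/def2-TZVP//B3LYP-D3(BJ)/def2-SVP raises the barrier, counted from the minimum at the reactant end of the path, by 3.4 kcal/mol. And the fourth: in electronic energy in the gas phase, the change from B3LYP-D3(BJ)/def2-SVP to ωB97M-V/def2-TZVP//B3LYP-D3(BJ)/def2-SVP raises the barrier, counted from the minimum at the reactant end of the path, by 4.2 kcal/mol.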